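Let us put the step on the board: `[N-:9]=[N+:6]=[O:5].C1CCC([C:3]2=[CH:2]CCC2)C1>>C1CCC([C@@:3]23CCC[C@@H:2]2[O:5][N:6]=[N:9]3)C1`.

We begin with what sits on the reacting atoms. C3 is a ring carbon of the cyclopentene, it carries the cyclopentyl group, and it bears no hydrogen. C2, its partner across the double bond, carries one hydrogen and a ring methylene. In the small molecule, O5 and N9 are the two end atoms and N6 stands between them, with a formal positive charge on N6 and a formal negative charge on N9.

The step drawn here, read from left to right, is a 1,3-dipolar cycloaddition of nitrous oxide to an alkene.

As drawn, two bonds form: O5-C2 forms and N9-C3 forms. C2-C3 drops to a single bond, and O5-N6 drops to a single bond. The product holds a ring of five atoms, C2, C3, N9, N6 and O5, fused to the carbocycle.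

One saddle point stands between the separated molecules and this ring. How high is it? When we say the barrier, which quantity do we mean, and how far does the number move from one kind of energy to the next? And where does the step end?

We fix our convention now: the level is ωB97M-V/def2-TZVP//B3LYP-D3(BJ)/def2-SVP in the gas phase, the energies are given in electronic energy and a barrier is counted from the separated molecules, unless something else is named. We start from a barrier of 26.3 kcal/mol in electronic energy above the separated molecules at ωB97M-V/def2-TZVP//B3LYP-D3(BJ)/def2-SVP in the gas phase.

Zero-point energy is the energy of vibration that every molecule retains in its ground state. Including it, we write a barrier of 27.2 kcal/mol in electronic energy with zero-point energy above the separated molecules at ωB97M-V/def2-TZVP//B3LYP-D3(BJ)/def2-SVP in the gas phase. Enthalpy is the next entry, with a barrier of 26.4 kcal/mol in enthalpy above the separated molecules at ωB97M-V/def2-TZVP//B3LYP-D3(BJ)/def2-SVP in the gas phase.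

Now we open the free-energy column. The harmonic treatment with a pressure standard state gives a barrier of 37.9 kcal/mol in free energy (harmonic, 1 atm) above the separated molecules at ωB97M-V/def2-TZVP//B3LYP-D3(BJ)/def2-SVP in the gas phase. Turning to a concentration standard state brings us to a barrier of 36.0 kcal/mol in free energy (harmonic, 1 M) above the separated molecules at ωB97M-V/def2-TZVP//B3LYP-D3(BJ)/def2-SVP in the gas phase. The low modes after Grimme then come in, and with the pressure standard state we note a barrier of 38.5 kcal/mol in free energy (low modes after Grimme, 1 atm) above the separated molecules at ωB97M-V/def2-TZVP//B3LYP-D3(BJ)/def2-SVP in the gas phase. The same treatment at the concentration standard state yields a barrier of 36.6 kcal/mol in free energy (low modes after Grimme, 1 M) above the separated molecules at ωB97M-V/def2-TZVP//B3LYP-D3(BJ)/def2-SVP in the gas phase. We set the two kinds side by side at the geometry level too: going from electronic energy to free energy (low modes after Grimme, 1 M) at B3LYP-D3(BJ)/def2-SVP in the gas phase raises the barrier, counted from the separated molecules, by 10.3 kcal/mol.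

Where does the step lead? We find a reaction energy that comes to -8.3 kcal/mol in electronic energy between the minima at the two ends of the path at B3LYP-D3(BJ)/def2-SVP in the gas phase. The step shows a reaction energy that comes to -14.7 kcal/mol in electronic energy between the minima at the two ends of the path at ωB97M-V/def2-TZVP//B3LYP-D3(BJ)/def2-SVP in the gas phase.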